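We stand at the reactant end of the path, and the two molecules in front of us are the ones on the left of this drawing: `[CH2:3]=[O+:4][O-:1].C[C:2](C)=[CH:9]C=O>>C[C:2]1(C)[CH2:3][O:4][O:1][C@@H:9]1C=O`. Let us take it slowly, atom by atom.

The step drawn here, read from left to right, is a 1,3-dipolar cycloaddition of a carbonyl oxide to an alkene.

The carbonyl oxide is `[CH2:3]=[O+:4][O-:1]`. C3 is a methylene end, double-bonded to O4; O4 carries the formal positive charge and is bonded to O1, which carries the formal negative charge. The alkene is `C[C:2](C)=[CH:9]C=O`. C2 carries two methyl groups and is double-bonded to C9, and C9 carries one hydrogen and a formyl group.

The molecule to the right of the arrow holds a five-membered ring with two neighbouring oxygen atoms in it. If we trace the labels around that ring, C3 is now bonded to C2 and O1 is now bonded to C9, so two bonds form: C3-C2 and O1-C9. C3-O4 drops to a single bond, and C2-C9 drops to a single bond. No bond breaks as drawn, and the formyl group on C9 stands on both sides of the arrow unchanged. The transition state of the path we follow is endo, with formyl as the reference group, and s-cis.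

That is all the drawing can tell us, and from here on we walk the path with numbers. What follows is electronic energy at B3LYP-D3(BJ)/def2-SVP in the gas phase wherever nothing else is named, with each barrier counted from the complex of the two partners. By bond order is meant the Wiberg bond order in the IAO basis.

We put one finger on C3 and C2, and another on O1 and C9: at 1% of the stretch of the path in which the bonds change the electronic energy at B3LYP-D3(BJ)/def2-SVP in the gas phase is 0.7 kcal/mol above the complex of the two partners, with C3-C2 at 2.65 Å (bond order 0.10), O1-C9 at 2.64 Å (0.06).

How high is the barrier on this path? The calculation finds a barrier in electronic energy above the complex of the two partners at B3LYP-D3(BJ)/def2-SVP in the gas phase that comes to 1.7 kcal/mol. Right beside it we write a barrier in electronic energy above the complex of the two partners at ωB97M-V/def2-TZVP//B3LYP-D3(BJ)/def2-SVP in the gas phase that comes to 3.4 kcal/mol.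

Where does the transition state lie? The transition state comes at 24% of the stretch of the path in which the bonds change.

And how far have the bond changes come there? Judged by how far the bond changes have come at the transition state, 18% on average (under 40% early, over 60% late), the transition state is early; the per cent of the stretch says where it lies on the way, which is another measure.

Along the path the bonds change in one stage.

Now we walk on and put our fingers back on the same atoms, C3 and C2, O1 and C9: at 97% of the stretch of the path in which the bonds change the electronic energy at B3LYP-D3(BJ)/def2-SVP in the gas phase is 40.2 kcal/mol below the complex of the two partners, with C3-C2 at 1.56 Å (bond order 0.95), O1-C9 at 1.58 Å (0.85).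

The point at 97% of that stretch is not the path's end: its energy stands 12.2 kcal/mol above the minimum at the product end of the path. The step as a whole comes out with a -52.4 kcal/mol reaction energy in electronic energy between the minima at the two ends of the path at B3LYP-D3(BJ)/def2-SVP in the gas phase. For steps of this kind the more reliable ωB97M-V/def2-TZVP puts the reaction energy about 6 kcal/mol lower than B3LYP-D3(BJ)/def2-SVP does, which would make it about -58 kcal/mol for this step.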